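`O=c1o[cH:4][cH:9][cH:1][cH:3]1.Cc1ccc([CH:7]=[CH2:8])cc1>>Cc1ccc([C@H:7]2[C@@H:3]3C(=O)O[C@@H:4]([CH:9]=[CH:1]3)[CH2:8]2)cc1`

`O=c1o[cH:4][cH:9][cH:1][cH:3]1.CC(=O)N(C)[CH:7]=[CH2:8]>>CC(=O)N(C)[C@@H:7]1[C@H:3]2C(=O)O[C@H:4]([CH:9]=[CH:1]2)[CH2:8]1`

Each of the two reactions drawn here, read from left to right, is a Diels-Alder reaction of a 2-pyrone with an alkene.

Single change between the two: the group on C7. The 4-methylphenyl member has a benzene ring there, bonded to C7 through one ring carbon, with a methyl group on the ring carbon opposite. The acetyl(methyl)amino member has a nitrogen there, bonded directly to C7 and carrying one methyl group and one acetyl group.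

Everything else in the drawings is shared. The pyrone ring is made of a ring oxygen, a carbonyl carbon next to it, and four further carbons. Going round from the carbonyl carbon, the ring runs C3, C1, C9, C4 and back through the ring oxygen, with C3-C1 and C9-C4 drawn as the double bonds. In the alkene partner, C7-C8 is the double bond, and C8 is the methylene end.

Two bonds form in each reaction, C3-C7 and C4-C8, so the changed group stands on an atom that gains a bond. No bond breaks as drawn. C3-C1, C9-C4 and C7-C8 each drop to a single bond, and C1-C9 rises to a double bond.

Each product is a bicyclic lactone with C3 and C4 as bridgeheads. Three bridges link them: the carbonyl carbon with the ring oxygen, C1 with C9, and C7 with C8.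

The two barriers have one kind of zero: the separated molecules; the kind of energy and the medium stay the same throughout: electronic energy, in the gas phase; one set of geometries, from B3LYP-D3(BJ)/def2-SVP, serves both levels; no lower barrier is named where the two lie within 1.0 kcal/mol.

At B3LYP/def2-SVP the calculation gives 24.3 kcal/mol for the 4-methylphenyl member and 26.4 kcal/mol for the acetyl(methyl)amino member; the 4-methylphenyl member's is the lower by 2.1 kcal/mol.

The 4-methylphenyl member's barrier stands at 13.3 kcal/mol and the acetyl(methyl)amino member's at 16.2 kcal/mol at B3LYP-D3(BJ)/def2-SVP: the two lie 2.9 kcal/mol apart, and the 4-methylphenyl member has the lower barrier.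

The change from B3LYP/def2-SVP to B3LYP-D3(BJ)/def2-SVP moves the 4-methylphenyl member's barrier by -11.0 kcal/mol and the acetyl(methyl)amino member's by -10.2 kcal/mol; with its sign, as the acetyl(methyl)amino member's barrier less the 4-methylphenyl member's, the gap reads +2.1 kcal/mol and then +2.9 kcal/mol: a move of 0.8 kcal/mol.

Among 178 counted pairs that 125 reactions of the class form, the median size of a barrier's move is 11.0 kcal/mol, that of a gap's move 0.8 kcal/mol; 1.4 kcal/mol or less holds for eight of ten gaps; counted over the 122 pairs whose gap is called at B3LYP/def2-SVP: the same order at B3LYP-D3(BJ)/def2-SVP in 107, the other order in 1, too close to call in 14; this pair is among those counted.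

As for a further pair of this class, carry the gap over from B3LYP/def2-SVP to B3LYP-D3(BJ)/def2-SVP unchanged and allow 1.4 kcal/mol, which covers eight cases of ten; the barriers themselves move at least twice as far: 11.0 kcal/mol in the median against 0.8 kcal/mol; the 1.4 kcal/mol comes from the spread of the gaps' moves and holds nothing of the error of either level.

This pair's gap moves by 0.8 kcal/mol, within the 1.4 kcal/mol that eight of ten keep; the 4-methylphenyl member has the lower barrier at B3LYP/def2-SVP and at B3LYP-D3(BJ)/def2-SVP alike: the order holds.

How often such an estimate holds was counted on some computed cases of the class; for further cases it may hold less often.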